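Which groups sit on or next to the reacting atoms in `Br[C:6](=[CH2:5])[CH:9]=[O:3].C1CO[CH:7]=[CH:1]C1>>Br[C:6]1=[CH:9][O:3][C@@H:7]2OCCC[C@@H:1]2[CH2:5]1`? As drawn, from left to right, this step is a hetero-Diels-Alder reaction of a heterodiene with an alkene.

What stands at the reacting atoms of the heterodiene? This molecule is a small unsaturated aldehyde. Its chain runs from the methylene end C5 through C6 to the aldehyde carbon C9 and on to the carbonyl oxygen O3, and C6 carries the bromine.

What stands at the reacting atoms of the alkene? This molecule is a ring of six atoms, five carbons and one oxygen, with its double bond between C7 and C1. C7 bears one hydrogen and is bonded to the ring oxygen. C1 bears one hydrogen and is bonded to a ring methylene.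

Which bonds are new on the product side? C5-C1 forms and joins the methylene end to the alkene. O3-C7 forms and joins the carbonyl oxygen to the alkene's other carbon.

Which bonds are gone as drawn? C5-C6 drops to a single bond, C9-O3 drops to a single bond, and C1-C7 drops to a single bond. C6-C9 rises to a double bond.

What does the product hold? It has two rings of six atoms that share the C1-C7 bond. C7 is now bonded to two oxygens, O3 and the ring oxygen, and C1 and C7 are both drawn as stereocentres.

One set of geometries, optimised at B3LYP-D3(BJ)/def2-SVP, serves both levels; by reaction energy is meant the difference between the separate, relaxed molecules of the two sides; all energies are electronic energies in the gas phase. This step's reaction energy reads -27.3 kcal/mol at B3LYP/def2-SVP and -34.8 kcal/mol at B3LYP-D3(BJ)/def2-SVP; the shift is -7.5 kcal/mol. Among the 174 steps counted for this class, shifts run from -8.8 kcal/mol to -5.6 kcal/mol in eight cases of ten, with a median of -6.8 kcal/mol; among those counted, this step lies inside that span. For a further step in this class, its reaction energy at B3LYP/def2-SVP less 6.8 kcal/mol stands for the one at B3LYP-D3(BJ)/def2-SVP, with a margin of 2.0 kcal/mol, that span's farthest reach from its median; the margin tells how well the one level can stand in for the other in this class, not how accurate either is. This step by the rule: -27.3 kcal/mol less 6.8 kcal/mol comes to -34.1 kcal/mol; the calculation at B3LYP-D3(BJ)/def2-SVP has -34.8 kcal/mol, 0.7 kcal/mol away, inside the margin.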